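`C/[N+:4]([CH2-:8])=[CH:6]/[C:3](C)=O.CS[C:2]#[C:5]C`

How does the barrier of this cycloaddition change when the group on C6 changes, and what else changes with it?

Start with what is drawn, using the acetyl member: `C/[N+:4]([CH2-:8])=[CH:6]/[C:3](C)=O.CS[C:2]#[C:5]C>>CS[C:2]1=[C:5](C)[CH2:8][N:4](C)[C@@H:6]1[C:3](C)=O`. The azomethine ylide `[CH2-:8]/[N+:4](C)=[CH:6]\[C:3](C)=O` has N4 with a positive charge and a methyl group, C8 with a negative charge and two hydrogens, and C6 with the group that varies. The alkyne `C[C:5]#[C:2]SC` is the same in all four members: C2 carries the methylthio group and C5 a methyl group. In every member C6-C2 and C8-C5 form, and a ring of five atoms closes through C2, C5, C8, N4 and C6. C2 and C5 keep a double bond between them in the product, and the N4-C6 double bond becomes a single bond.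

The group that differs sits directly on a reacting atom. The other three ylides are `[CH2-:8]/[N+:4](C)=[CH:6]\CC` with ethyl, `C=C/[CH:6]=[N+:4](\[CH2-:8])C` with vinyl and `[CH2-:8]/[N+:4](C)=[CH:6]\C` with methyl. As drawn, they fall into two pairs. Ethyl and methyl are saturated at the carbon bound to C6. Vinyl and acetyl each have a double bond at that carbon, to carbon in vinyl and to oxygen in acetyl.

What would you say from the structures alone? The forecaster reasoned that the ylide would donate electron density into the alkyne. It reasoned that anything stabilizing the ylide should raise the barrier. The forecaster expected that the methyl and ethyl members would have the lowest barriers, since alkyl groups should stabilize the ylide to no significant degree. The forecaster judged that ethyl would cost a little extra near C6 and would sit slightly above methyl. The forecaster reasoned that vinyl would spread the charge over a longer system and that this conjugation would be lost as C6 turned tetrahedral. The forecaster expected that acetyl would be a stronger conjugating acceptor still, so it should have the highest barrier.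

Now to the energies: unless the sentence names something else, read every energy as electronic energy at ωB97M-V/def2-TZVP on geometries from B3LYP-D3(BJ)/def2-SVP in the gas phase and every barrier as measured from the separated molecules. Start with the barriers.

The blind forecast that the barriers would rise in the order the methyl member, the ethyl member, the vinyl member and the acetyl member holds as far as the calculation tells them apart: in rising order of the barrier in electronic energy above the separated molecules at ωB97M-V/def2-TZVP//B3LYP-D3(BJ)/def2-SVP in the gas phase: the methyl member, -0.4 kcal/mol, and the ethyl member, -0.1 kcal/mol, and the vinyl member, 0.5 kcal/mol, about the same; the acetyl member, 5.5 kcal/mol. The calculation spans a range of 5.9 kcal/mol between the lowest and the highest value of the barrier in electronic energy above the separated molecules at ωB97M-V/def2-TZVP//B3LYP-D3(BJ)/def2-SVP in the gas phase in the series.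

Which other quantity shifts from member to member? Begin with the reaction energy. In rising order of the reaction energy in electronic energy between the separate, relaxed molecules of the two sides at ωB97M-V/def2-TZVP//B3LYP-D3(BJ)/def2-SVP in the gas phase: the ethyl member, -86.7 kcal/mol; the methyl member, -85.4 kcal/mol; the vinyl member, -82.6 kcal/mol; the acetyl member, -72.6 kcal/mol.

Next comes the transition state itself, and a word on conventions: the charges are IAO charges and the bond orders are of Wiberg's kind, in the IAO basis, at B3LYP-D3(BJ)/def2-SVP. The transition state is early in all four members. The two forming bonds have made 19% of their change in bond order on average at the transition state of the methyl member, and the two forming bonds have made 18% of their change in bond order on average at the transition state of the ethyl member. The two forming bonds have made 19% of their change in bond order on average at the transition state of the vinyl member, and the two forming bonds have made 23% of their change in bond order on average at the transition state of the acetyl member.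

What about the distance between the two carbons that join at the methylene end? The optimised structures show C8-C5 at 2.46 Å at the transition state of the ethyl member and C8-C5 at 2.43 Å at the transition state of the methyl member. Beside them stand C8-C5 at 2.33 Å at the transition state of the vinyl member and C8-C5 at 2.25 Å at the transition state of the acetyl member.

Now the charges on the two ends of the ylide. In rising order of the charge on C8 at the transition state: the ethyl member, -0.32 e, and the methyl member, -0.32 e, about the same; the vinyl member, -0.28 e; the acetyl member, -0.21 e. The atom that carries the varied group comes next: in rising order of the charge on C6 at the transition state: the acetyl member, -0.19 e; the ethyl member, -0.13 e, and the methyl member, -0.12 e, and the vinyl member, -0.12 e, about the same.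

How evenly do the two new bonds change? In rising order of the synchronicity at the transition state: the vinyl member, 0.73, and the acetyl member, 0.77, about the same; the methyl member, 0.86, and the ethyl member, 0.87, about the same. For one member the calculation gives a plain statement: C8-C5 and C6-C2 are about equally far along at the transition state of the ethyl member.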